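`CC(=O)[N-:9][N+:1](C)=[CH2:4].CNC(=O)[CH:2]=[CH2:7]`

Student: How high is the barrier of this cycloaddition, and how does the number depend on the level at which it is evaluated?

Tutor: Begin with the bonds. C4-C2 forms, and N9-C7 forms as well. C4-N1 drops to a single bond, and C2-C7 drops to a single bond. You can read all of that from the labelled reaction, `CC(=O)[N-:9][N+:1](C)=[CH2:4].CNC(=O)[CH:2]=[CH2:7]>>CNC(=O)[C@@H:2]1[CH2:4][N:1](C)[N:9](C(C)=O)[CH2:7]1`. The first reactant, `CC(=O)[N-:9][N+:1](C)=[CH2:4]`, carries a methylene end at C4, a positively charged nitrogen N1 with a methyl group, and a negatively charged nitrogen N9 that bears an acetyl group. The second reactant, `CNC(=O)[CH:2]=[CH2:7]`, is an alkene whose carbon C2 bears the methylamide group, while C7 is its methylene end. C4 joins C2 and N9 joins C7, so a ring closes. In the product `CNC(=O)[C@@H]1CN(C)N(C(C)=O)C1` that ring has five members, three carbons and two neighbouring nitrogens, and the formal charges are gone.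

The saddle point of this step was located in its exo shape, with the methylamide's carbonyl group s-trans to the C2-C7 double bond. It and the minima on both sides were optimised at B3LYP-D3(BJ)/def2-SVP in the gas phase. The remaining levels enter as single points on those same geometries.

That leaves open questions. How high does the saddle point stand above the two separate reactants? What does each of the remaining levels make of the same climb? By how much does each differ from the geometry's own level? What is released when the ring has closed?

A convention comes before any energy: what follows is electronic energy at B3LYP-D3(BJ)/def2-SVP in the gas phase wherever nothing else is named, with each barrier counted from the separated molecules.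

Now the barriers, one basis set after another and then the second functional: on the geometries optimised at B3LYP-D3(BJ)/def2-SVP, the saddle point's and those of the minima on both sides, the barrier in electronic energy above the separated molecules in the gas phase comes to 3.1 kcal/mol at B3LYP-D3(BJ)/def2-SVP, 3.3 kcal/mol at B3LYP-D3(BJ)/6-31G(d), 7.1 kcal/mol at B3LYP-D3(BJ)/def2-TZVP and 5.4 kcal/mol at M06-2X/6-31G(d).

The reaction energies form a set of their own. For the geometry's own level the optimised structures yield a reaction energy in electronic energy between the separate, relaxed molecules of the two sides at B3LYP-D3(BJ)/def2-SVP in the gas phase that comes to -47.4 kcal/mol. The next single point has a reaction energy in electronic energy between the separate, relaxed molecules of the two sides at B3LYP-D3(BJ)/6-31G(d)//B3LYP-D3(BJ)/def2-SVP in the gas phase that comes to -46.6 kcal/mol. Then comes a reaction energy in electronic energy between the separate, relaxed molecules of the two sides at B3LYP-D3(BJ)/def2-TZVP//B3LYP-D3(BJ)/def2-SVP in the gas phase that comes to -38.7 kcal/mol. The remaining one is a reaction energy in electronic energy between the separate, relaxed molecules of the two sides at M06-2X/6-31G(d)//B3LYP-D3(BJ)/def2-SVP in the gas phase that comes to -52.9 kcal/mol.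

Finally the shifts of the barrier, in the same order of levels. To start, going from B3LYP-D3(BJ)/def2-SVP to B3LYP-D3(BJ)/6-31G(d)//B3LYP-D3(BJ)/def2-SVP, in electronic energy in the gas phase, moves the barrier, counted from the separated molecules, by 0.2 kcal/mol, which counts as about the same. Next, going from B3LYP-D3(BJ)/def2-SVP to B3LYP-D3(BJ)/def2-TZVP//B3LYP-D3(BJ)/def2-SVP, in electronic energy in the gas phase, raises the barrier, counted from the separated molecules, by 3.9 kcal/mol. To close, going from B3LYP-D3(BJ)/def2-SVP to M06-2X/6-31G(d)//B3LYP-D3(BJ)/def2-SVP, in electronic energy in the gas phase, raises the barrier, counted from the separated molecules, by 2.2 kcal/mol.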